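The groups on the reacting atoms can be read straight off the drawing: `C=[C:4]([N:3]=[C:9](N)N)[O:5]N>>C=[C:4]=[N:3][C:9](N)(N)[O:5]N`. The steps classed with this one are steps that start from one molecule, taken from a public data set and computed anew; they share one pattern of bonds with it: a carbon-oxygen bond forms, a carbon-oxygen bond breaks, a carbon-nitrogen single bond becomes a double bond and a carbon-nitrogen double bond becomes a single bond. Of a structure only the changing bonds, and which of them have an atom in common, decide on membership; 9 non-hydrogen atoms is the largest member's size.

The reactant is an open-chain molecule with no ring and no formal charge. C4 is an alkene carbon: it is doubly bonded to a terminal methylene carbon and singly bonded to N3 and O5. O5 is the oxygen of an aminooxy group, and its second bond goes to a nitrogen that bears two hydrogens. N3 bears no hydrogen and has only its bonds to C4 and C9. C9 carries two amino groups, and its double bond to N3 completes a guanidine unit, which is attached to the alkene through N3. Neither C4 nor C9 bears a hydrogen. The four reacting atoms O5, C4, N3 and C9 run in a chain, as drawn.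

C9-O5 forms between the two ends of that chain and, in the same step, C4-O5 breaks. C9-N3 drops to a single bond, and C4-N3 rises to a double bond. At the saddle point, the reacting atoms form a ring of four atoms. The product has a new cumulated unit, with C4 doubly bonded to both the methylene carbon and N3. C9 is now a saturated carbon bearing N3, O5 and the two amino groups.

Both barriers count from the minimum at the reactant end of the path, at B3LYP-D3(BJ)/def2-SVP, with geometries and harmonic frequencies of that level, as an ideal gas at 298.15 K and 1 atm; in this class one molecule passes through the saddle point. The Gibbs free energy of activation is the electronic barrier plus the changes in zero-point energy and thermal enthalpy, plus the entropy term, which is minus the temperature times the change in entropy. In free energy the barrier of this step reads 46.8 kcal/mol, in electronic energy 48.8 kcal/mol: they differ by the correction, -2.0 kcal/mol. Counted over 66 of the class's steps, the correction has a median of -1.5 kcal/mol; the middle four fifths reach from -2.9 kcal/mol to -0.5 kcal/mol; the step told here lies inside that range. An estimate for a further step of the class: its electronic barrier with 1.5 kcal/mol taken off, give or take 1.4 kcal/mol; at least four counted steps in five bear that out. For this step the median correction gives 47.3 kcal/mol, the computed barrier 46.8 kcal/mol: a gap of 0.5 kcal/mol, inside the margin.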